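`Fc1ccc(/[CH:5]=[CH:2]/[CH:4]=[CH2:7])cc1.C[C:8]#[C:6]C#N>>C[C:8]1=[C:6](C#N)[CH2:7][CH:4]=[CH:2][C@@H:5]1c1ccc(F)cc1`

`C/[CH:5]=[CH:2]/[CH:4]=[CH2:7].C[C:8]#[C:6]C#N>>C[C@@H:5]1[CH:2]=[CH:4][CH2:7][C:6](C#N)=[C:8]1C`

As drawn, from left to right, either reaction is a Diels-Alder reaction with an alkyne as the dienophile.

The single change between the two structures is the group on C5: the 4-fluorophenyl member carries a 4-fluorophenyl ring at that carbon, with the fluorine at the ring position opposite the point of attachment, and the methyl member carries a methyl group. Everything else in the drawings is shared. Each diene is an open chain of four carbons, C7, C4, C2 and C5, with the double bonds C7-C4 and C2-C5 joined by the single bond C4-C2; C7 is an unsubstituted methylene end, and the C2-C5 double bond is drawn trans. The dienophile is the same molecule in both members: an alkyne with the triple bond C6-C8, a cyano group on C6 and a methyl group on C8. Two new carbon-carbon single bonds form, C7-C6 and C5-C8, and no bond breaks as drawn. C7-C4 and C2-C5 each drop to a single bond, C4-C2 rises to a double bond, and C6-C8 goes from a triple to a double bond. The changed group stands on C5, an atom that gains a bond. Each product is a six-membered ring of C5, C8, C6, C7, C4 and C2 with its double bonds at C6-C8 and C4-C2; C6 bears the cyano group, C8 the methyl group, C7 is a methylene, and C5 holds one hydrogen and the changed group.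

One set of geometries, from the gas phase, serves both media; all barriers here are electronic energies from one level, B3LYP-D3(BJ)/def2-SVP; either member's barrier starts from the separated molecules; which barrier is the lower is said only for gaps over 1.0 kcal/mol. The 4-fluorophenyl member comes to a barrier of 17.0 kcal/mol in the gas phase, the methyl member to one of 18.7 kcal/mol; the gap is 1.7 kcal/mol, and the lower barrier is the 4-fluorophenyl member's. For the 4-fluorophenyl member the barrier in a conductor-like polarizable continuum model of acetonitrile is 17.4 kcal/mol, for the methyl member it is 18.4 kcal/mol; the gap, 1.0 kcal/mol, is too close to call. From the gas phase to the conductor-like model of acetonitrile the 4-fluorophenyl member's barrier moves by +0.4 kcal/mol and the methyl member's by -0.3 kcal/mol; taken as the methyl member's barrier less the 4-fluorophenyl member's, the gap is +1.7 kcal/mol in the gas phase and +1.0 kcal/mol in the conductor-like model of acetonitrile, a move of 0.7 kcal/mol. Among 195 counted pairs that 214 reactions of the class form, the median size of a barrier's move is 0.7 kcal/mol, that of a gap's move 0.5 kcal/mol; 0.9 kcal/mol or less is the move of eight gaps in ten; 122 of the pairs have a gap that is called in the gas phase: in the conductor-like model of acetonitrile the order is kept in 108 of these, turned round in none and too close to call in 14; this pair is one of those counted. As for a further pair of this class, the gap in the conductor-like model of acetonitrile is usually found within 0.9 kcal/mol of the gap in the gas phase; the barriers themselves move somewhat further: 0.7 kcal/mol in the median against 0.5 kcal/mol, less than twice as far; the 0.9 kcal/mol comes from the spread of the gaps' moves and says nothing of the error of the continuum model. This pair's gap moves by 0.7 kcal/mol, within the allowance of 0.9 kcal/mol; and the order that is called in the gas phase cannot be called in the conductor-like model of acetonitrile.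

How often such an estimate holds was counted on some computed cases of the class; for further cases it may hold less often.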